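A first look at the structures takes in one drawn change: `CO[C:7](=[CH2:8])/[CH:4]=[CH:3]/C.NC(=O)[CH:2]=[CH2:6]>>CO[C:7]1=[CH:4][C@H:3](C)[C@H:2](C(N)=O)[CH2:6][CH2:8]1`. As drawn, from left to right, this step is a Diels-Alder reaction. Partner A is `[CH2:8]=[C:7](/[CH:4]=[CH:3]/C)OC`, which bears C3, C4, C7 and C8, and partner B is `[CH2:6]=[CH:2]C(N)=O`, which bears C2 and C6. Two new bonds form, C8-C6 and C3-C2, and a six-membered ring closes in the product. C7-C4 rises to a double bond, while C8-C7, C4-C3 and C6-C2 each drop to a single bond. The methoxy group stands on C7, the methyl group on C3 and the carbamoyl group on C2.

The forecaster reasoned that the methoxy group would act as a donor and the amide as a moderate acceptor. It reasoned that the barrier should therefore sit a bit above that of a strongly activated alkene. The forecaster expected free energies counted from separated molecules to carry an entropic penalty for bringing two molecules together, so the barrier should stand well above the electronic one. The forecaster judged that the methyl group on C3 would interfere at the terminus that must bond to the substituted end of partner B. C3-C2 should therefore lag, with C8-C6 expected to be the shorter and more developed bond. The forecaster pictured an asynchronous saddle point with a ring only partly developed and with partial charge transfer, and it concluded that the transition state would be central.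

What does the saddle point look like? The calculation locates one with a single imaginary frequency of 420i cm-1. The reacting atoms there form a ring of six atoms, and the shape is endo, with the amide carbonyl group s-cis to the reacting C6-C2 double bond. At the methylene end of partner A, the optimised structure has C8-C6 at 2.02 Å at the transition state. The forecast of 2.12 Å for C8-C6 was 0.10 Å too long, which counts as a hit. At the other terminus, the same structure shows C3-C2 at 2.75 Å. The forecast of 2.42 Å for C3-C2 was 0.33 Å too short. At the close of the path, the product carries C8-C6 at 1.54 Å at the product end of the path and C3-C2 at 1.57 Å.

For the progress of the bonds, by bond order is meant the Wiberg bond order in the IAO basis, by charge the IAO charge, at B3LYP-D3(BJ)/def2-SVP. The two forming bonds carry a C8-C6 bond order of 0.49 at the transition state and a C3-C2 bond order of 0.16. Among the remaining bonds of the ring, the saddle point has a C7-C4 bond order of 1.24, a C8-C7 bond order of 1.35 and a C4-C3 bond order of 1.62. In partner B, the bond between the two reacting carbons carries a C6-C2 bond order of 1.43. The two forming bonds have made 32% of their change in bond order on average. The blind forecast that the transition state would be central does not hold: the saddle point is early. Along the path the bonds change in one stage, and along the path C8-C6 changes before C3-C2. In the motion across the saddle point, of the stretching of the two forming bonds in the imaginary mode, C8-C6 makes up 92%.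

The energy of reaching this structure is the next question. What follows is free energy (low modes after Grimme, 1 atm) at M06-2X/def2-TZVP on geometries from B3LYP-D3(BJ)/def2-SVP in the gas phase, with each barrier counted from the separated molecules, wherever nothing else is named. The cost of bending each partner into its saddle-point shape comes first: the electronic distortion energy of partner B at B3LYP-D3(BJ)/def2-SVP in the gas phase, 11.0 kcal/mol, is smaller than that of partner A, 19.1 kcal/mol. With the interaction between the partners included, the 19.1 kcal/mol of electronic energy to distort partner A, the 11.0 kcal/mol of electronic energy to distort partner B and the electronic interaction energy of -22.6 kcal/mol between them add up to the barrier of 7.5 kcal/mol in electronic energy above the separated molecules at B3LYP-D3(BJ)/def2-SVP in the gas phase. A change of surrounding medium is a separate matter. At B3LYP-D3(BJ)/def2-SVP, in electronic energy, the SMD (solvation model based on density) continuum model of toluene in place of the gas phase raises the barrier, counted from the separated molecules, by 1.8 kcal/mol. For a second continuum setting, at B3LYP-D3(BJ)/def2-SVP, in electronic energy, the SMD (solvation model based on density) continuum model of acetonitrile in place of the gas phase raises the barrier, counted from the separated molecules, by 2.9 kcal/mol. Over the whole step, from the separate partners to the product, the calculation has a reaction energy of -23.3 kcal/mol in free energy (low modes after Grimme, 1 atm) between the separate, relaxed molecules of the two sides at M06-2X/def2-TZVP//B3LYP-D3(BJ)/def2-SVP in the gas phase. What remains is the height of the barrier in free energy. One set of structures, the saddle point and the minima on both sides as optimised at B3LYP-D3(BJ)/def2-SVP, gives a barrier in free energy (low modes after Grimme, 1 atm) above the separated molecules in the gas phase of 23.7 kcal/mol at B3LYP-D3(BJ)/def2-SVP, 23.7 kcal/mol at B3LYP-D3(BJ)/6-31G(d), 32.4 kcal/mol at ωB97M-V/def2-TZVP, 32.4 kcal/mol at ωB97X-D/def2-TZVP and 31.7 kcal/mol at M06-2X/def2-TZVP. The blind forecast of 24.0 kcal/mol for the barrier in free energy (low modes after Grimme, 1 atm) above the separated molecules at M06-2X/def2-TZVP//B3LYP-D3(BJ)/def2-SVP in the gas phase was 7.7 kcal/mol too low.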